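What happens when the four-membered ring of this compound opens, and how high is the barrier of that step?

Start with the reaction as drawn, `c1cc[c:4]2[c:9](c1)[C@@H:5](c1ccncc1)[CH2:7]2>>c1cc[c:4](=[CH2:7])/[c:9](=[CH:5]/c2ccncc2)c1`, and with what the reacting atoms bear. As drawn, from left to right, this step is an electrocyclic ring opening of a cyclobutene.

The reactant, `c1cc[c:9]2[c:4](c1)[CH2:7][C@@H:5]2c1ccncc1`, is a benzene ring fused to a four-membered ring. The small ring is closed by C4, C9, C5 and C7. C4 and C9 are the two fusion carbons, shared with the benzene ring, and they carry no hydrogen. C5 is bonded to C9 and bears one hydrogen and a pyridine ring, attached through the ring carbon para to the pyridine nitrogen. C5 is the one stereocentre of the reactant. C7 is bonded to C4 and is a plain methylene carbon, with two hydrogens and no substituent. The bond between C5 and C7 therefore joins a substituted carbon to an unsubstituted one. The pyridine ring stands directly on C5, and its nitrogen is remote from the reacting atoms.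

Now the changes. C7-C5 breaks, and the small ring is lost. C9-C4, a bond of the benzene ring in the reactant, drops to a single bond. What is new in the product, `[CH2:7]=[c:4]1cccc/[c:9]1=[CH:5]\c1ccncc1`, is a pair of exocyclic double bonds. C7-C4 rises to a double bond, with C7 as a methylene end. C9-C5 rises to a double bond, with C5 bearing its hydrogen and the pyridine ring, and C5 is a stereocentre no longer.

Barriers from the reactant at its lowest located minimum, in electronic energy, in the gas phase, on geometries optimised at B3LYP-D3(BJ)/def2-SVP.

The barrier of this step: 33.3 kcal/mol at B3LYP-D3(BJ)/def2-SVP; 30.8 kcal/mol at B3LYP-D3(BJ)/def2-TZVP; the move, -2.5 kcal/mol.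

Eight of ten of the 208 steps of its class computed alike show a move between -2.4 kcal/mol and -1.6 kcal/mol, with a median of -2.1 kcal/mol: this step lies under the lower end of that span.

A next step of this class computed alike: its barrier at B3LYP-D3(BJ)/def2-SVP plus the class's median, give or take 0.5 kcal/mol, is what to expect at B3LYP-D3(BJ)/def2-TZVP: it held in eight of ten or more of these steps.

This step's own sum, 31.2 kcal/mol, misses its barrier at B3LYP-D3(BJ)/def2-TZVP by 0.4 kcal/mol: within the allowance.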